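In `C/[C:1](c1ccccc1)=[S+:8]\[O-:4]` the carbon C1 carries a methyl group and a phenyl group and is double-bonded to S8. S8, drawn with a formal positive charge, carries O4, drawn with a formal negative charge. C1 and O4 are the two ends of this three-atom chain, with S8 standing between them. In `FC(F)(F)[C:6]#[CH:9]` the triple bond joins C6, which carries the trifluoromethyl group, to C9, which carries a hydrogen. The two alkyne carbons are therefore different, and each end of the chain has to bond to one of them. Two orientations are open. In the substituted carbon at carbon path, the alkyne carbon with the trifluoromethyl group goes to C1: `C/[C:1](c1ccccc1)=[S+:8]\[O-:4].FC(F)(F)[C:6]#[CH:9]>>C[C@:1]1(c2ccccc2)[S:8][O:4][CH:9]=[C:6]1C(F)(F)F`. There C1-C6 and O4-C9 form. In the substituted carbon at oxygen path, that same carbon goes to O4: `C/[C:1](c1ccccc1)=[S+:8]\[O-:4].FC(F)(F)[C:6]#[CH:9]>>C[C@@:1]1(c2ccccc2)[S:8][O:4][C:6](C(F)(F)F)=[CH:9]1`. There C1-C9 and O4-C6 form. On either path two new bonds form, C1-S8 drops to a single bond, and the link between C6 and C9 drops to a double bond. The formal charges are gone from both drawn products. Each product is a ring of five atoms, holding C1, S8, O4, C6 and C9, with S8 bonded to both C1 and O4. In `C[C@:1]1(c2ccccc2)[S:8][O:4][CH:9]=[C:6]1C(F)(F)F` the ring carbon with the trifluoromethyl group is bonded to C1, and in `C[C@:1]1(c2ccccc2)[CH:9]=[C:6](C(F)(F)F)[O:4][S:8]1` it is bonded to O4.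

The forecaster reasoned that the substituted carbon at carbon path would push the trifluoromethyl group against the methyl and phenyl groups on C1. The forecaster argued that the carbon end of the chain would seek C9 as the electrophilic alkyne carbon. The forecaster thought that O4 would pair acceptably with C6. The forecaster expected that the substituted carbon at oxygen path would have the lower barrier and that a clear gap would lie between the two paths.

Unless something else is named, an energy here is an electronic energy at ωB97M-V/def2-TZVP on geometries from B3LYP-D3(BJ)/def2-SVP in the gas phase, and a barrier is counted from the separated molecules. The blind forecast that the substituted carbon at oxygen path would have the lower barrier does not hold: the barrier in electronic energy above the separated molecules at ωB97M-V/def2-TZVP//B3LYP-D3(BJ)/def2-SVP in the gas phase on the substituted carbon at carbon path, 17.2 kcal/mol, is lower than that on the substituted carbon at oxygen path, 19.2 kcal/mol. As for the size of the gap, the blind forecast of 2.5 kcal/mol for the gap by which the substituted carbon at oxygen path would lie below the other, both barriers taken in electronic energy above the separated molecules at ωB97M-V/def2-TZVP//B3LYP-D3(BJ)/def2-SVP in the gas phase, came out 4.5 kcal/mol too large.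

Both barriers belong to transition states in which the reacting atoms C1, S8, O4, C6 and C9 form a ring of five atoms. How far have the new bonds come at these two points? By bond order is meant the Wiberg bond order in the IAO basis, at B3LYP-D3(BJ)/def2-SVP. C1-C6 has covered 25% of the way to its product bond order at the transition state of the substituted carbon at carbon path, and O4-C9 has covered 32% of the way to its product bond order. In the other orientation, C1-C9 has covered 31% of the way to its product bond order at the transition state of the substituted carbon at oxygen path, and O4-C6 has covered 28% of the way to its product bond order. The mean share of their change in bond order that the two forming bonds have made at the transition state of the substituted carbon at carbon path, 28%, and that at the transition state of the substituted carbon at oxygen path, 30%, are about the same. The transition state is early in both paths. Synchronicity separates the two transition states: the synchronicity at the transition state of the substituted carbon at carbon path, 0.86, is smaller than that at the transition state of the substituted carbon at oxygen path, 0.95.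

Back at the fork, the substituted carbon at carbon path is favoured over the substituted carbon at oxygen path, of the paths computed, and the barrier in electronic energy above the separated molecules at ωB97M-V/def2-TZVP//B3LYP-D3(BJ)/def2-SVP in the gas phase of the substituted carbon at oxygen path lies 2.0 kcal/mol above that of the substituted carbon at carbon path. For the two rings themselves, the reaction energy in electronic energy between the separate, relaxed molecules of the two sides at ωB97M-V/def2-TZVP//B3LYP-D3(BJ)/def2-SVP in the gas phase on the substituted carbon at oxygen path, -51.6 kcal/mol, is higher than that on the substituted carbon at carbon path, -54.1 kcal/mol. Last comes the second pair of barriers: the barrier in electronic energy above the separated molecules at B3LYP-D3(BJ)/def2-SVP in the gas phase on the substituted carbon at carbon path, 6.7 kcal/mol, is lower than that on the substituted carbon at oxygen path, 10.3 kcal/mol.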